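Question: for the step `C[C@H]1[O:9][CH2:2][C:5]1=O>>C[C@@H]([O+:9]=[CH-:2])[CH:5]=O`, how far and which way is the barrier corrected between two kinds of energy, and what margin belongs on a further step of its class?

C5-H2 has to form, C2-H2 and C2-C5 have to break, and O9-C2 rises to a double bond. The steps classed with this one are steps that start from one molecule, taken from two public data sets and computed anew; they share one pattern of bonds with it: a carbon-hydrogen bond forms, a carbon-carbon bond breaks, a carbon-hydrogen bond breaks and a carbon-oxygen single bond becomes a double bond. In the steps of one class the same bonds change and the same ones share an atom; the members have at most 10 non-hydrogen atoms.

The reactant is a cyclic ketone, a four-membered ring of one oxygen and three carbons. O9 is the ring oxygen. C2 is a methylene carbon between O9 and C5, and H2 is one of its two hydrogens. C5 is the ketone carbon, double-bonded to its oxygen. The fourth ring atom is a stereocentre joined to O9 and C5, and it bears a methyl group and a hydrogen. C2-C5 is a ring bond, so its loss opens the ring. The product is an open chain. C5 now bears the former H2 and is an aldehyde carbon. O9 carries a formal positive charge, and C2 carries a formal negative charge and its one remaining hydrogen. At the saddle point, three of the four named atoms form a ring and the fourth lies outside it.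

The two barriers told here count from the minimum at the reactant end of the path; in this class one molecule passes through the saddle point; all at B3LYP-D3(BJ)/def2-SVP, geometries and harmonic frequencies too, as an ideal gas at 298.15 K and 1 atm. A free energy of activation holds more than the electronic barrier: the changes in zero-point energy and thermal enthalpy, and the entropy change times minus the temperature. -2.1 kcal/mol: that is the correction of this step, whose barrier is 63.0 kcal/mol in electronic energy and 60.9 kcal/mol in free energy. Four in five of 199 counted steps of the class show a correction from -6.1 kcal/mol to -3.2 kcal/mol, median -4.2 kcal/mol; this step's correction lies over that range. On a further step of the class take 4.2 kcal/mol off the electronic barrier and keep a margin of 1.9 kcal/mol: that held in at least four of five counted steps. The rule's answer for this step is 58.8 kcal/mol, the calculated barrier 60.9 kcal/mol; they part by 2.1 kcal/mol: outside the margin.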